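`[BH3-:8][NH3+:5].COC(=O)C[N:9]=[C:6](C)C>>[BH2:8][NH2:5].COC(=O)C[NH:9][CH:6](C)C`

`[BH3-:8][NH3+:5].COC[N:9]=[C:6](C)C>>[BH2:8][NH2:5].COC[NH:9][CH:6](C)C`

The two reactions shown share their class: either one, taken from left to right as drawn, is a transfer of two hydrogens from an amine borane to an imine.

A single change separates the two imines: N9 bears a (methoxycarbonyl)methyl group in the (methoxycarbonyl)methyl member and a methoxymethyl group in the methoxymethyl member. On the left-hand side of each reaction stand the amine borane, with a formal negative charge on B8 and a formal positive charge on N5, and the imine, in which N9 is doubly bonded to C6. On the right-hand side stand two neutral molecules: a boron-nitrogen compound, in which B8 and N5 each bear two hydrogens, and a secondary amine. The bonds are the same in both members. Two are new on the right-hand side, H5-N9 and H8-C6, and two are gone, H5-N5 and B8-H8. C6-N9 drops to a single bond. The changed group stands directly on N9, an atom whose bonds change: it is attached to the imine nitrogen on the left-hand side and to the amine nitrogen on the right-hand side. Its point of attachment in each member is a methylene carbon; one bond beyond that carbon stand the carbonyl carbon of the (methoxycarbonyl)methyl member and the ether oxygen of the methoxymethyl member.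

Both reaction energies are defined alike: the difference between the separate, relaxed molecules of the two sides, with the left-hand side subtracted; only the level changes; the reaction energies stay electronic and in the gas phase; at neither level is a structure relaxed again: reactants and products stand as optimised at B3LYP-D3(BJ)/def2-SVP; lower means further towards the negative; at 1.0 kcal/mol or less apart, two reaction energies are too close to call. The (methoxycarbonyl)methyl member's reaction energy at B3LYP/def2-SVP amounts to -27.8 kcal/mol, the methoxymethyl member's to -28.9 kcal/mol: the methoxymethyl member is lower in reaction energy by 1.1 kcal/mol. For the reaction energy at B3LYP-D3(BJ)/def2-SVP the calculation returns -27.9 kcal/mol for the (methoxycarbonyl)methyl member and -29.1 kcal/mol for the methoxymethyl member; the two differ by 1.2 kcal/mol, with the methoxymethyl member the lower. On paper, the methoxymethyl member's reaction forwards and the (methoxycarbonyl)methyl member's backwards add up to an exchange, whose energy is the methoxymethyl member's reaction energy less the (methoxycarbonyl)methyl member's. The (methoxycarbonyl)methyl member's reaction energy shifts by -0.1 kcal/mol between B3LYP/def2-SVP and B3LYP-D3(BJ)/def2-SVP; the methoxymethyl member's shifts by -0.2 kcal/mol; with its sign, the difference is -1.1 kcal/mol before and -1.2 kcal/mol after the change, 0.1 kcal/mol apart. For this class the count runs over 151 pairs, which draw on 125 reactions: signs aside, the median is 0.3 kcal/mol for a reaction energy's shift and 0.2 kcal/mol for a difference's change, and 0.7 kcal/mol bounds the change in eight pairs out of ten; for the 97 pairs that can be ranked at B3LYP/def2-SVP, the ranking at B3LYP-D3(BJ)/def2-SVP is the same in 89, reversed in none and too close to call in 8; that count includes this pair. For one more pair from the class, take the difference as it stands at B3LYP/def2-SVP and use that value at B3LYP-D3(BJ)/def2-SVP: eight pairs out of ten stay within 0.7 kcal/mol; in 89 of the 97 ranked pairs the lower member stays the same; one reaction energy alone shifts by 0.3 kcal/mol in the median, more than the 0.2 kcal/mol of a difference but short of double; the counts compare one setting with the other and give no verdict on either level. Carried over unchanged, this pair's difference would be off by 0.1 kcal/mol, within the 0.7 kcal/mol allowed; the methoxymethyl member stays the lower member, at B3LYP/def2-SVP and at B3LYP-D3(BJ)/def2-SVP.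

How often such an estimate holds was counted on some computed cases of the class; for further cases it may hold less often.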